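The forecaster judged this step from the drawn structures alone, with the bonds that change, the level and the medium in hand and no number of the calculation. The reaction as drawn is `CN(N)[C:4](C[CH:5](O)[CH2:3][OH:9])=[O:1]>>CN(N)[C:4]1([OH:1])C[CH:5]1O.[O:9]=[CH2:3]`. C4 is the carbonyl carbon, double-bonded to O1 and joined to a nitrogen that bears a methyl group and an amino group. One methylene carbon links C4 to C5, which carries a hydroxyl group and the hydroxymethyl group made up of C3, O9 and H9. The products are `CN(N)[C:4]1([OH:1])C[CH:5]1O`, a three-membered carbon ring holding C4, C5 and the methylene carbon, and formaldehyde, `[CH2:3]=[O:9]`. Two bonds form, C5-C4 and O1-H9, and two break, C5-C3 and O9-H9. C3-O9 rises to a double bond and C4-O1 drops to a single bond. The reacting atoms H9, O9, C3, C5, C4 and O1 form a ring of six atoms in the transition state.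

The forecaster pictured H9 passing from O9 to O1 in that ring while C5 closed onto C4. It reasoned that the amide carbonyl would be a poor electrophile for C5. The forecaster argued that the new carbon-carbon bond would have to form across a severely pinched geometry. It thought that a little help from the hydroxyl group on C5 would not make up for closing the new carbon ring through a cramped cyclic transition state with no external proton relay. It inferred a figure for the barrier from these points. The forecaster reasoned that the carbon-carbon bond to be broken would be strong and the new one weak. It concluded that the transition state would be late. The forecaster expected the hydrogen transfer to be past its midpoint there, with H9 fairly close to O1 and O9-H9 substantially stretched.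

The energies come now. The level is B3LYP-D3(BJ)/def2-SVP in the gas phase and the energies are given in electronic energy, unless something else is named; a barrier is counted from the minimum at the reactant end of the path. For the step as a whole the calculation places a reaction energy in electronic energy between the minima at the two ends of the path at B3LYP-D3(BJ)/def2-SVP in the gas phase that comes to 56.5 kcal/mol. The climb itself is a barrier in electronic energy above the minimum at the reactant end of the path at B3LYP-D3(BJ)/def2-SVP in the gas phase that comes to 76.6 kcal/mol. The blind forecast of 62.0 kcal/mol for the barrier in electronic energy above the minimum at the reactant end of the path at B3LYP-D3(BJ)/def2-SVP in the gas phase was 14.6 kcal/mol too low. The path has a single stage.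

Take the hydrogen on its way between O9 and O1. On the receiving oxygen the optimised structure has O1-H9 measuring 1.01 Å at the transition state, and the path ends with O1-H9 measuring 0.97 Å at the product end of the path. The blind forecast of 1.12 Å for O1-H9 at the transition state was 0.11 Å too long. On the oxygen that gives up H9, the path starts with O9-H9 measuring 0.98 Å at the reactant end of the path, and the saddle region has O9-H9 measuring 1.56 Å at the transition state. The forecast of 1.32 Å for O9-H9 was 0.24 Å too short.

The carbon skeleton is the next question. The breaking bond runs from C5-C3 measuring 1.54 Å at the reactant end of the path to C5-C3 measuring 2.37 Å at the transition state. The forming bond shows C5-C4 measuring 1.87 Å, and the path ends with C5-C4 measuring 1.50 Å at the product end of the path.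

Electrons are the remaining question. Charges are IAO charges and bond orders are Wiberg bond orders in the IAO basis. C3 starts with -0.04 e on C3 at the reactant end of the path and stands at 0.09 e on C3 at the transition state. O9 starts with -0.55 e on O9 at the reactant end of the path and stands at -0.46 e on O9 at the transition state. H9 carries 0.34 e on H9 at the reactant end of the path and 0.34 e on H9 at the transition state. For the two carbon-oxygen bonds the calculation shows a bond order of 1.64 for C3-O9 and a bond order of 1.12 for C4-O1. The bond order of O1-H9 at the transition state, 0.70, is larger than that of C5-C4, 0.49. The bond order of C5-C3 at the transition state, 0.26, is larger than that of O9-H9, 0.16.

How far has each bond come? On the carbon side, C5-C4 has covered 53% of the way to its product bond order at the transition state, and C5-C3 has covered 73% of the way to its product bond order. On the hydrogen side, O1-H9 has covered 81% of the way to its product bond order, and O9-H9 has covered 81% of the way to its product bond order. At the transition state, O1-H9 is further along than C5-C4. The four forming and breaking bonds have made 72% of their change in bond order on average at the transition state. The blind forecast that the transition state would be late holds: the transition state is late.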